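`O=[C:5]=[C:7](F)F.C[Si](C)(C)O[C:6]#[C:4]C(F)(F)F`

Both reactions start from the same partner, `O=[C:5]=[C:7](F)F`, and from an alkyne with a trifluoromethyl group on C4 and an oxygen on C6. Drawn for the trimethylsiloxy member, the step is `O=[C:5]=[C:7](F)F.C[Si](C)(C)O[C:6]#[C:4]C(F)(F)F>>C[Si](C)(C)O[C:6]1=[C:4](C(F)(F)F)[C:5](=O)[C:7]1(F)F`. Two bonds form, C7-C6 and C5-C4. The product holds a four-membered ring.

One thing differs, the group on C6: trimethylsiloxy in `C[Si](C)(C)O[C:6]#[C:4]C(F)(F)F`, trifluoromethoxy in `FC(F)(F)[C:4]#[C:6]OC(F)(F)F`. C6 is one of the atoms that gains a bond, and the group is attached to it through its oxygen. The change therefore sits directly on a reacting atom. What does it do to the barrier? Does it reach only the new bond at C6, or the new bond at C4 as well? And where does the step end?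

The barrier comes first, and unless the sentence names something else, read every energy as electronic energy at ωB97M-V/def2-TZVP on geometries from B3LYP-D3(BJ)/def2-SVP in the gas phase and every barrier as measured from the complex of the two partners. In the calculation, from the trifluoromethoxy member to the trimethylsiloxy member the barrier in electronic energy above the complex of the two partners at ωB97M-V/def2-TZVP//B3LYP-D3(BJ)/def2-SVP in the gas phase goes down by 7.6 kcal/mol, from 14.2 kcal/mol to 6.6 kcal/mol.

Now the transition states, one bond at a time. The changed group stands on C6, and the bond to ask about next is C7-C6. At this bond, C7-C6 at the transition state of the trifluoromethoxy member, 2.96 Å, is shorter than that bond at the transition state of the trimethylsiloxy member, 3.05 Å. Then comes the new bond at the other carbon of the alkyne, where C5-C4 at the transition state of the trimethylsiloxy member, 2.17 Å, is longer than that bond at the transition state of the trifluoromethoxy member, 1.98 Å.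

How far has each bond come in each member? Throughout, by bond order is meant the Wiberg bond order in the IAO basis, at B3LYP-D3(BJ)/def2-SVP. At the transition state of the trifluoromethoxy member, C5-C4 is further along than C7-C6, and at the transition state of the trimethylsiloxy member, C7-C6 is less advanced than C5-C4. Across both new bonds, the mean share of their change in bond order that the two forming bonds have made at the transition state of the trimethylsiloxy member, 12%, is smaller than that at the transition state of the trifluoromethoxy member, 20%. On the position along the path, the transition state is early in both members.

How evenly do the two new bonds change? The synchronicity at the transition state of the trimethylsiloxy member, 0.21, is smaller than that at the transition state of the trifluoromethoxy member, 0.35.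

And where does the step end? The reaction energy in electronic energy between the minima at the two ends of the path at ωB97M-V/def2-TZVP//B3LYP-D3(BJ)/def2-SVP in the gas phase for the trifluoromethoxy member, -79.2 kcal/mol, and that for the trimethylsiloxy member, -79.7 kcal/mol, are about the same.

Does the C7-C6 distance at the transition state go along with the barrier here?

In this pair the lower barrier in electronic energy above the complex of the two partners at ωB97M-V/def2-TZVP//B3LYP-D3(BJ)/def2-SVP in the gas phase goes with the longer C7-C6 distance at the transition state.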